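Notes for later. What the forecaster could see: the structures, the bonds that change, the level and the medium. What it could not see: any number from the calculation, neither a length nor an energy. So the first part of these notes is reasoning from the drawing alone.

The step as drawn: `C[N:2]1[C:4](=[O:6])[C:1](=O)[C:8](OC(F)(F)F)=[C:5]1C(F)(F)F>>C/[N:2]=[C:5](\C(F)(F)F)[C:8](OC(F)(F)F)=[C:1]=O.[C-:4]#[O+:6]`. As drawn, from left to right, this step is a loss of carbon monoxide from a pyrrole-2,3-dione to an imidoylketene.

Reading the drawing: the five-membered ring of `C[N:2]1[C:4](=[O:6])[C:1](=O)[C:8](OC(F)(F)F)=[C:5]1C(F)(F)F` runs N2, C4, C1, C8, C5 and back to N2. N2 bears a methyl group, C4 and C1 are neighbouring carbonyl carbons, C8 bears the trifluoromethoxy group, and C5 bears the trifluoromethyl group. C8 and C5 share the ring double bond. As drawn, two bonds break, N2-C4 and C4-C1, and both sit at C4. No bond forms as drawn. C4 departs with O6 as `[C-]#[O+]`, and the ring opens to the chain `C/[N:2]=[C:5](/[C:8](=[C:1]=O)OC(F)(F)F)C(F)(F)F`. In that chain N2-C5 rises to a double bond, C1-C8 rises to a double bond, and C8-C5 drops to a single bond, while in the departing fragment C4-O6 rises to a triple bond.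

Now the forecast. The forecaster reasoned that the two breaking bonds would behave very differently. It reasoned that C4-C1 would be the weak link between the two carbonyl carbons and would cost little to stretch. It argued that the stretch would be repaid as C1 turned into a ketene carbon. It thought that N2-C4 would resist stretching as an amide bond stiffened by donation from the nitrogen. The forecaster expected C4-C1 to be largely broken at the transition state and N2-C4 to be only modestly lengthened. The forecaster concluded that one bond largely broken and the other partly broken would make a central transition state overall. The forecaster assumed that the trifluoromethyl and trifluoromethoxy groups would keep the barrier from rising. The forecaster judged that a ring of this kind should need sustained heating to give up C4 and O6.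

Now the calculation, starting from the ring. The optimised reactant has an N2-C4 distance of 1.40 Å at the reactant end of the path and a C4-C1 distance of 1.57 Å. What connects the ring to the fragments? The path has a single stage. Next the saddle point, which has an N2-C4 distance of 2.22 Å at the transition state. The forecast of 1.55 Å for N2-C4 is 0.67 Å shorter than the calculated value. On the carbonyl side of C4, the optimised structure has a C4-C1 distance of 2.32 Å. The forecast of 2.15 Å for C4-C1 is 0.17 Å shorter than the calculated value.

By bond order is meant the Wiberg bond order in the IAO basis, by charge the IAO charge, at B3LYP-D3(BJ)/def2-SVP. How far have the ring bonds gone at this point? The bond order of N2-C4 at the transition state, 0.23, and that of C4-C1, 0.21, are about the same. In the rest of the skeleton the saddle point has a bond order of 1.77 for N2-C5 at the transition state, a bond order of 1.46 for C1-C8 and a bond order of 1.11 for C8-C5. The departing fragment shows a bond order of 2.39 for C4-O6. Charges on the departing carbon: the calculation has 0.38 e on C4 at the reactant end of the path and 0.19 e on C4 at the transition state. Its ring neighbour C1 carries 0.30 e on C1 at the reactant end of the path and then 0.43 e on C1 at the transition state. The nitrogen carries -0.15 e on N2 at the reactant end of the path and then -0.22 e on N2 at the transition state. Progress next. N2-C4 has made 81% of its change in bond order, and C4-C1 has made 77% of its change in bond order. The two bonds thus break more evenly than in the forecast, which put C4-C1 well ahead of N2-C4. The two breaking bonds have made 79% of their change in bond order on average, with a synchronicity of 0.97 at the transition state. The blind forecast that the transition state would be central does not hold: this is a late transition state.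

That leaves the energies. The setting, unless another is named: electronic energy, ωB97M-V/def2-TZVP//B3LYP-D3(BJ)/def2-SVP, the gas phase, with a barrier measured from the minimum at the reactant end of the path. The two ends of the path are separated by a reaction energy of 33.2 kcal/mol at ωB97M-V/def2-TZVP//B3LYP-D3(BJ)/def2-SVP in the gas phase, in electronic energy, between the minima at the two ends of the path. Continuum media come next, acetonitrile and then toluene. The barrier, counted from the reactant at its lowest located minimum, rises by 3.9 kcal/mol on the way from the gas phase into a conductor-like polarizable continuum model of acetonitrile, at B3LYP-D3(BJ)/def2-SVP, in electronic energy. The barrier, counted from the reactant at its lowest located minimum, rises by 5.9 kcal/mol on the way from the gas phase into the SMD (solvation model based on density) continuum model of acetonitrile, at B3LYP-D3(BJ)/def2-SVP, in electronic energy. The barrier, counted from the reactant at its lowest located minimum, rises by 2.1 kcal/mol on the way from the gas phase into a conductor-like polarizable continuum model of toluene, at B3LYP-D3(BJ)/def2-SVP, in electronic energy. The barrier, counted from the reactant at its lowest located minimum, rises by 3.8 kcal/mol on the way from the gas phase into the SMD (solvation model based on density) continuum model of toluene, at B3LYP-D3(BJ)/def2-SVP, in electronic energy. Last comes the height of the climb itself: level after level on the same structures (the saddle point and the minima on both sides, from B3LYP-D3(BJ)/def2-SVP), the barrier in electronic energy above the minimum at the reactant end of the path in the gas phase reads 49.3 kcal/mol at B3LYP-D3(BJ)/def2-SVP, 44.0 kcal/mol at B3LYP-D3(BJ)/def2-TZVP, 58.0 kcal/mol at PBE0-D3(BJ)/def2-SVP, 50.8 kcal/mol at ωB97X-D/def2-TZVP and 46.3 kcal/mol at ωB97M-V/def2-TZVP. The blind forecast of 31.0 kcal/mol for the barrier in electronic energy above the minimum at the reactant end of the path at ωB97M-V/def2-TZVP//B3LYP-D3(BJ)/def2-SVP in the gas phase lies 15.3 kcal/mol under the calculated value.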